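In `COC[C:2](COC)=[CH:8][CH2:4][N:6]=[N+:7]=[N-:3]>>COC[C:2](COC)([CH:8]=[CH2:4])[N:3]=[N+:7]=[N-:6]`, the bond N3-C2 has to form and the bond N6-C4 has to break. The step drawn here, read from left to right, is a [3,3]-sigmatropic shift of an allylic azide (Winstein rearrangement). The labels show what moves. The reactant holds a chain of three nitrogens, N6, N7 and N3, attached through N6 to the methylene carbon C4. C4 is joined to C8, and C8 is doubly bonded to C2, which bears two methoxymethyl groups. In the product the same chain is attached through its other end, N3, to C2. N7 stays in the middle of the chain and keeps both of its neighbours. The carbon frame changes as well: C4-C8 rises to a double bond and C8-C2 drops to a single bond. C2 bears no hydrogen on either side of the arrow, and the methoxymethyl groups stay on it. No atom enters or leaves, so reactant and product are isomers.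

How high does the saddle point between these two isomers lie? From which minimum is that height counted? How far does the number move when the geometries stay and the level changes? And where does the step end in energy?

Numbers need a convention, and here it is this: what follows is electronic energy at ωB97M-V/def2-TZVP on geometries from B3LYP-D3(BJ)/def2-SVP in the gas phase wherever nothing else is named, with each barrier counted from the reactant at its lowest located minimum. For the passage of the azide group from C4 to C2, the calculation finds a barrier of 26.1 kcal/mol in electronic energy above the reactant at its lowest located minimum at ωB97M-V/def2-TZVP//B3LYP-D3(BJ)/def2-SVP in the gas phase.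

The same saddle point carries a second number. Tracing the path from it toward the reactant leads to a minimum of its own, and the count can start there. This start yields a barrier of 25.2 kcal/mol in electronic energy above the minimum at the reactant end of the path at ωB97M-V/def2-TZVP//B3LYP-D3(BJ)/def2-SVP in the gas phase.

Now the level of theory, with the structures held as they are: the barrier in electronic energy above the reactant at its lowest located minimum in the gas phase, always with the saddle point and the minima on both sides as optimised at B3LYP-D3(BJ)/def2-SVP, comes to 24.3 kcal/mol at B3LYP-D3(BJ)/def2-SVP, 21.8 kcal/mol at B3LYP-D3(BJ)/def2-TZVP, 30.4 kcal/mol at ωB97X-D/def2-SVP and 26.1 kcal/mol at ωB97M-V/def2-TZVP. Two comparisons start from the level of the geometries themselves. In the first, set against B3LYP-D3(BJ)/def2-SVP, B3LYP-D3(BJ)/def2-TZVP//B3LYP-D3(BJ)/def2-SVP lowers the barrier, counted from the reactant at its lowest located minimum, by 2.5 kcal/mol, both in electronic energy in the gas phase. In the second, set against B3LYP-D3(BJ)/def2-SVP, ωB97X-D/def2-SVP//B3LYP-D3(BJ)/def2-SVP raises the barrier, counted from the reactant at its lowest located minimum, by 6.1 kcal/mol, both in electronic energy in the gas phase.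

There remains the end of the path. The step closes with a reaction energy in electronic energy between the minima at the two ends of the path at ωB97M-V/def2-TZVP//B3LYP-D3(BJ)/def2-SVP in the gas phase that comes to 3.0 kcal/mol. The geometry's own level gives a reaction energy in electronic energy between the minima at the two ends of the path at B3LYP-D3(BJ)/def2-SVP in the gas phase that comes to 2.9 kcal/mol.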